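`O=[C:9]=[C:8](F)F.Cl[C:5]#[CH:2]`

How much of this ring-forming step hangs on the one group at C5?

I start from the chloro reaction, `O=[C:9]=[C:8](F)F.Cl[C:5]#[CH:2]>>O=[C:9]1[C:8](F)(F)[CH:2]=[C:5]1Cl`. The methoxy member has the same reacting atoms: `O=[C:9]=[C:8](F)F.CO[C:5]#[CH:2]>>CO[C:5]1=[CH:2][C:8](F)(F)[C:9]1=O`. I read off the atoms. C8 carries the two fluorines. C9 carries the oxygen and is double-bonded to C8. C2 carries the hydrogen and is triple-bonded to C5. Two bonds form: C8-C2 and C9-C5. The product holds a ring of four carbons.

Now the change. C5 carries chlorine in one member and the oxygen of the methoxy group in the other. The varied group therefore sits directly on an atom that gains a bond. That leaves me three questions. What happens to the barrier? What happens at C9-C5 and at C8-C2? Where does each reaction end?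

The barrier comes first. What follows is electronic energy at ωB97M-V/def2-TZVP on geometries from B3LYP-D3(BJ)/def2-SVP in the gas phase, with each barrier counted from the separated molecules, wherever nothing else is named. For the swap of the group, going from the methoxy member to the chloro member raises the barrier in electronic energy above the separated molecules at ωB97M-V/def2-TZVP//B3LYP-D3(BJ)/def2-SVP in the gas phase by 5.8 kcal/mol, from 6.8 kcal/mol to 12.6 kcal/mol.

Now I go to the two transition states. The bond orders are of Wiberg's kind, in the IAO basis, at B3LYP-D3(BJ)/def2-SVP. I fix their place on the path: the transition state is early in both members.

I take C9-C5 next, the new bond on the carbon that carries the group, and I set it beside C8-C2. In the calculation, at the transition state of the methoxy member, C8-C2 is less advanced than C9-C5. Turning to the chloro member, at the transition state of the chloro member, C9-C5 is further along than C8-C2.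

What about the progress of each bond, member against member? The two members are about the same in the mean share of their change in bond order that the two forming bonds have made, the share of its change in bond order that C8-C2 has made and the share of its change in bond order that C9-C5 has made, all at the transition state.

How evenly do the two bonds change? The synchronicity at the transition state of the chloro member, 0.48, is larger than that at the transition state of the methoxy member, 0.40.

Where does each reaction end? Both close the ring, and I compare the two ends: the reaction energy in electronic energy between the separate, relaxed molecules of the two sides at ωB97M-V/def2-TZVP//B3LYP-D3(BJ)/def2-SVP in the gas phase for the methoxy member, -84.4 kcal/mol, is lower than that for the chloro member, -77.8 kcal/mol.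

Last, I look at the same pair of barriers on the geometries' own method. The barrier in electronic energy above the separated molecules at B3LYP-D3(BJ)/def2-SVP in the gas phase for the chloro member, 7.9 kcal/mol, is higher than that for the methoxy member, 2.8 kcal/mol.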